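A: Which bonds form and break when this ruthenium hydride meets this ketone with its hydroxyl groups? `C/C=C/CC[C:3](C[C@@H](O)CCO)=[O:2].[RuH:6]<-1<-2<-3<-4<-56(<-[NH2:5]CC[N]6S(=O)(c6ccc(cc6)C)=O)<-[cH]6[cH]1[cH]5[cH]4[cH]2[cH]36>>C/C=C/CC[C@H:3](C[C@@H](O)CCO)[OH:2].[Ru:6]1<-2<-3<-4<-5<-6([N](CC[NH:5]1)S(=O)(=O)c1ccc(cc1)C)<-[cH]1[cH]2[cH]3[cH]6[cH]4[cH]15`

B: As drawn, C3-H6 and O2-H5 form while Ru6-H6 and N5-H5 break. The step is the reduction of a carbonyl group by a ruthenium hydride and the amine bound beside it.

A: What sits on the metal?

B: At the start Ru6 bears benzene and a tosylated ethylenediamine. Ru6 carries H6, and N5 carries H5. The energies and structures rest on OrbMol v2, a neural network potential. At the start and at the end the two drawn molecules lie together as a single complex.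

A: And the forecast?

B: The forecaster was given the drawing, the kind of step, the method and a note on the starting form, but no number. The forecaster judged that the plain benzene ring neither crowded the metal nor pushed much electron density into it, and mainly held the frontier orbitals in place while the hydride on Ru6 and the proton on N5 sat side by side. It reasoned that the tosyl group drew electrons from the far nitrogen, which made the amido metal fragment a good acceptor and helped release H6. It took C3 for a simple, unhindered dialkyl ketone centre, and it expected O2 to accept a hydrogen bond from N5-H5, with the side-chain hydroxyl groups perhaps deepening the start a little. It reasoned that the path was concerted, with the hydride moving first and H5 still largely on N5 at the saddle, and it judged the barrier modest. It judged that the lost carbonyl pi bond was offset by the amido metal link and a strong oxygen-hydrogen bond, which left the step slightly uphill. It expected C3-H6 to be well stretched and Ru6-H6 to be lengthened only modestly.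

A: How were the energies obtained?

B: OrbMol v2 approximates ωB97M-V/def2-TZVPD; a small network trained at this level on similar steps corrected the electronic energies.

A: Where does the count begin?

B: Numbers mean gas-phase electronic energy, measured from the starting form. The path climbs to a saddle point 19.4 kcal/mol above the start. Just one starting arrangement and conformer of the partners was followed. On the barrier the forecaster offered 9.0 kcal/mol, which is 10.4 kcal/mol too low. The end lies 5.7 kcal/mol above the start, which leaves 13.7 kcal/mol for the reverse step. The guess of 2.0 kcal/mol for the end minus the start ended up 3.7 kcal/mol too low. Electronic energies hold no zero-point energy, while a hydrogen moves in this step.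

A: What does the geometry look like?

B: The hydride still bridges metal and carbon at the saddle point, nearer to carbon, while the proton is on the move. C3-H6 reads 1.25 Å at the top of the barrier, and at the top of the barrier Ru6-H6 is 1.89 Å. For C3-H6 in the transition state the forecast came to 1.55 Å, 0.30 Å too long. On Ru6-H6 at the saddle the forecaster offered 1.72 Å, which is 0.17 Å too short. At the top of the barrier O2-H5 is 1.30 Å, and N5-H5 measures 1.19 Å at the top of the barrier. The angle Ru6-H6-C3 measures 154° at the top of the barrier, and the angle N5-H5-O2 measures 167° at the top of the barrier. At the top of the barrier O2-C3 comes to 1.33 Å, and at the top of the barrier Ru6-N5 is 2.09 Å. No bond lengths are given for the start and the end, as too few were checked.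

A: Does anything lie between the ends?

B: The path runs through to the alcohol, and it is less sure that no ion pair, with the hydride alone moved, lies on the way behind a saddle point of its own.

A: And the rest of the cycle?

B: Just this step of the cycle was calculated.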